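`Br[c:9]1[cH:8][cH:3]o[cH:5]1.O=C1C=CC(=O)[CH:1]=[C:6]1Br`

The ring to keep in view at the saddle point holds six reacting atoms, C1, C3, C8, C9, C5 and C6, and the step as drawn is `Br[c:9]1[cH:8][cH:3]o[cH:5]1.O=C1C=CC(=O)[CH:1]=[C:6]1Br>>O=C1C=CC(=O)[C@H:1]2[C@@H:3]3O[C@@H:5]([C:9](Br)=[CH:8]3)[C@@:6]12Br`. As drawn, from left to right, this step is a Diels-Alder reaction.

In `Br[c:9]1[cH:8][cH:3]o[cH:5]1` the oxygen stands between C3 and C5 and the bromine is on C9. In `O=C1C=CC(=O)[C:6](Br)=[CH:1]1` the bromine is on C6, and C1 carries a hydrogen. Two bonds form, C3-C1 and C5-C6. C1-C6 drops to a single bond, C3-C8 and C9-C5 each drop to a single bond, and C8-C9 rises to a double bond. That leaves `O=C1C=CC(=O)[C@:6]2(Br)[C@H:5]3O[C@H:3]([CH:8]=[C:9]3Br)[C@H:1]12`, with the oxygen bridging C3 and C5 and a bromine still on each of C9 and C6.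

The saddle point is endo. It and the minima on both sides were optimised at B3LYP-D3(BJ)/def2-SVP, and every other level here is a single point on those geometries. Open for me: how high is the barrier, how far does that number differ from level to level, and does the reaction energy keep its sign at each level?

The level is B3LYP-D3(BJ)/def2-SVP in the gas phase, the energies are given in electronic energy and a barrier is counted from the separated molecules, unless something else is named. Shifts before barriers, taking one functional at a time: at B3LYP-D3(BJ)/def2-SVP, in electronic energy, the D3(BJ) dispersion term lowers the barrier, counted from the separated molecules, by 13.6 kcal/mol. Then a second functional on the same basis set: in electronic energy in the gas phase, the change from B3LYP-D3(BJ)/def2-SVP to PBE0-D3(BJ)/def2-SVP//B3LYP-D3(BJ)/def2-SVP lowers the barrier, counted from the separated molecules, by 4.3 kcal/mol. Last comes the level with its own functional and its own basis set: in electronic energy in the gas phase, the change from B3LYP-D3(BJ)/def2-SVP to M06-2X/def2-TZVP//B3LYP-D3(BJ)/def2-SVP raises the barrier, counted from the separated molecules, by 3.7 kcal/mol.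

Now the barriers themselves, in the same order. The geometry's own level has a barrier of 13.0 kcal/mol at B3LYP-D3(BJ)/def2-SVP in the gas phase, in electronic energy, above the separated molecules. Next to it I note a barrier of 26.6 kcal/mol at B3LYP/def2-SVP//B3LYP-D3(BJ)/def2-SVP in the gas phase, in electronic energy, above the separated molecules. The second functional comes with a barrier of 8.7 kcal/mol at PBE0-D3(BJ)/def2-SVP//B3LYP-D3(BJ)/def2-SVP in the gas phase, in electronic energy, above the separated molecules. For the third functional I write down a barrier of 16.7 kcal/mol at M06-2X/def2-TZVP//B3LYP-D3(BJ)/def2-SVP in the gas phase, in electronic energy, above the separated molecules.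

Now the reaction energies, going from the two reactants to the product. The geometry's own level has a -7.8 kcal/mol reaction energy at B3LYP-D3(BJ)/def2-SVP in the gas phase, in electronic energy, between the separate, relaxed molecules of the two sides. Beside it goes a 4.8 kcal/mol reaction energy at B3LYP/def2-SVP//B3LYP-D3(BJ)/def2-SVP in the gas phase, in electronic energy, between the separate, relaxed molecules of the two sides. The second functional comes with a -16.3 kcal/mol reaction energy at PBE0-D3(BJ)/def2-SVP//B3LYP-D3(BJ)/def2-SVP in the gas phase, in electronic energy, between the separate, relaxed molecules of the two sides. The third entry in my notes is a -7.6 kcal/mol reaction energy at M06-2X/def2-TZVP//B3LYP-D3(BJ)/def2-SVP in the gas phase, in electronic energy, between the separate, relaxed molecules of the two sides.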